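`C[N+:6](C)([CH2:5][CH3:3])[CH-:1][c:7]1cccc(F)c1`

Two methyl groups, an ethyl group and the ylide carbon C1 sit on the positively charged nitrogen N6 of the reactant in `C[N+:6](C)([CH2:5][CH3:3])[CH-:1][c:7]1cccc(F)c1>>[CH2:3]=[CH2:5].C[N:6](C)[CH2:1][c:7]1cccc(F)c1`. The step drawn here, read from left to right, is an alpha',beta elimination of a free ammonium ylide over five centres, the ylide carbon taking the beta hydrogen, giving an alkene and a tertiary amine. The ethyl group is bonded to N6 through its methylene carbon C5, and its terminal carbon C3 bears three hydrogens, one of them H3. C1 carries the formal negative charge, one hydrogen and the ring carbon C7 of a benzene ring, with fluorine on the ring meta to C7. H3 passes from C3 to C1: H3-C3 breaks and H3-C1 forms. In the same step C5-N6 breaks, and C3-C5 rises to a double bond. The new bond makes C1 a neutral carbon with two hydrogens, N6 is now a neutral amine nitrogen with three carbon substituents, and C3 and C5 make up the alkene `C=C` beside the amine `CN(C)Cc1cccc(F)c1`. Barriers from the reactant at its lowest located minimum, in electronic energy, in the gas phase, on geometries optimised at B3LYP-D3(BJ)/def2-SVP. This step's barrier reads 9.6 kcal/mol at B3LYP-D3(BJ)/def2-SVP and 19.5 kcal/mol at ωB97M-V/def2-TZVP, a move by +9.9 kcal/mol. The median move among 35 steps of its class computed alike is +9.1 kcal/mol; eight of ten are found in the span from +6.4 kcal/mol to +10.0 kcal/mol: this step lies inside that span. Take what B3LYP-D3(BJ)/def2-SVP gives for the barrier of a next step computed alike, add the class's median, and the result estimates the ωB97M-V/def2-TZVP barrier within an allowance of 2.7 kcal/mol: it held in eight of ten or more of these steps. Left as they are, this step's two barriers are 9.9 kcal/mol apart; with the median added the sum reads 18.7 kcal/mol and misses by 0.8 kcal/mol: within the allowance. This step is one of the 35 steps counted.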